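`CC(=O)[C:5]#[N+:3][O-:6].CN(C)C(=O)[CH:9]=[CH2:2]`

Start with what you can read off the drawing, where an acetyl group sits on C5 of one molecule and a dimethylamide group on C9 of the other: `CC(=O)[C:5]#[N+:3][O-:6].CN(C)C(=O)[CH:9]=[CH2:2]>>CC(=O)[C:5]1=[N:3][O:6][CH2:2][C@H:9]1C(=O)N(C)C`. As drawn, from left to right, this step is a 1,3-dipolar cycloaddition of a nitrile oxide to an alkene. What is the molecule with C5? It is a nitrile oxide: C5 is triply bonded to N3, which bears the positive formal charge, and N3 is joined to O6, which bears the negative one. And its partner? That is the dimethylamide of acrylic acid, whose alkene is C9-C2, with one hydrogen on C9 and with C2 as a methylene end. Which bonds change? C5-C9 forms and O6-C2 forms. C9-C2 drops to a single bond, and C5-N3 drops to a double bond. What do you get? The product is drawn with a ring of five atoms, and it carries no formal charges. C9 is a stereocentre there, drawn with one defined configuration. Barriers are told in electronic energy, at B3LYP-D3(BJ)/def2-SVP; the structures are the gas-phase ones throughout, and a solvent model is laid on them in single-point calculations; every barrier is taken from the separated molecules. This step's barrier is 2.3 kcal/mol in the gas phase and 3.7 kcal/mol in a conductor-like polarizable continuum model of toluene; the shift with the change of medium is +1.4 kcal/mol. Taking the 1,540 counted steps of the class together, eight of ten shifts lie from +0.5 kcal/mol to +1.5 kcal/mol, around a median of +0.9 kcal/mol; this step belongs to those counted and lies within that span. Where a further step of this class comes in, to get the barrier in the conductor-like model of toluene, add 0.9 kcal/mol to the one in the gas phase, plus or minus 0.6 kcal/mol (so far does the span reach from its median); that margin is on the change of medium alone; the margin of this class is larger than half of its median shift (0.6 kcal/mol against 0.9 kcal/mol): in eight of ten counted steps the barrier shifts the same way, by +0.5 kcal/mol at one end and +1.5 kcal/mol at the other. For the step at hand, 2.3 kcal/mol plus 0.9 kcal/mol gives 3.2 kcal/mol, while the conductor-like model of toluene gives 3.7 kcal/mol; the gap, 0.5 kcal/mol, lies inside the margin; with nothing added the gap would be 1.4 kcal/mol.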